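Which bonds have to be made and broken in the step `O=[C:6]=[CH:9]Br.Fc1ccc([CH:1]=[O:2])cc1>>O=[C:6]1[C@@H:9](Br)[C@@H:1](c2ccc(F)cc2)[O:2]1`, and what stands at the atoms that react?

The step drawn here, read from left to right, is a [2+2] cycloaddition of a ketene with a carbonyl compound to a beta-lactone.

C9-C1 forms and C6-O2 forms. C9-C6 drops to a single bond and C1-O2 drops to a single bond. None of the bonds in the two reactants breaks as drawn, and the two molecules join without losing an atom.

Bromoketene supplies C6 and C9. C6 is the ketene carbon that carries two double bonds, one to C9 and one to an unlabelled oxygen atom. C9 is the terminal carbon and bears a bromine atom and a hydrogen atom. Para-fluorobenzaldehyde supplies C1 and O2. C1 is the aldehyde carbon: it bears a hydrogen atom and a benzene ring and is double-bonded to O2. The fluorine atom stands para to C1 on that benzene ring. Neither reactant carries a formal charge, and the product carries none either.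

What is new in the product is a four-membered ring of C6, C9, C1 and O2, closed by the two new bonds. C6 now bears the unlabelled oxygen atom as a carbonyl oxygen and O2 as the ring oxygen. C9 bears the bromine atom and its hydrogen atom inside this ring, and C1 bears the fluorinated benzene ring and its hydrogen atom. C9 and C1 are stereocentres, each drawn with a defined configuration.

Gas phase, electronic energies, barriers from the separated molecules; the geometries come from B3LYP-D3(BJ)/def2-SVP. This step's barrier is 19.9 kcal/mol at B3LYP/def2-SVP and 13.9 kcal/mol at B3LYP-D3(BJ)/def2-SVP: it moves by -6.0 kcal/mol. Of its class 357 steps are computed alike: for them that move has a median of -5.8 kcal/mol, and eight of ten lie between -7.6 kcal/mol and -4.4 kcal/mol: this step lies inside that span. What to allow for on a next step of this class computed alike: 1.8 kcal/mol around the barrier at B3LYP/def2-SVP with the class's median added, as in eight of ten or more of these steps. For this step too the sum came within the allowance: 14.1 kcal/mol, 0.2 kcal/mol from its barrier at B3LYP-D3(BJ)/def2-SVP.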